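A: The drawn structures come first: `[C@H:2](O)([C@H]1COc2c(O1)cccc2)CN1CCC(NC(=O)NC(=O)c2ccccc2)CC1.C1(=O)c2c(C([N:3]1[O:5])=O)cccc2>>C1CC(CCN1C[C:2](O)[C@@H]1Oc2c(OC1)cccc2)NC(=O)NC(=O)c1ccccc1.c1c2C(=O)[N:3]([OH:5])C(=O)c2ccc1`. In the substrate H2 is bonded to C2, a carbon that also bears a hydroxyl group. O5 is the oxygen on N3 of the phthalimide oxyl, and on the product side the former H2 is bonded to O5. The C2-H2 bond breaks and the H2-O5 bond forms.

B: What kind of step is that?

A: As drawn, the step is a hydrogen atom transfer to the phthalimide N-oxyl radical.

B: What could be said from the drawings alone?

A: The forecaster saw the drawings, the changing bonds, the method and what was asked, but no number. The forecaster reasoned that the hydroxyl group on C2 would stabilise the new radical through lone-pair donation. It reasoned that this donation would weaken the carbon-hydrogen bond. The forecaster judged the new oxygen-hydrogen bond to be relatively weak. So it expected a step close to thermoneutral, probably slightly uphill.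

B: What does the oxyl bring to the barrier?

A: The forecaster argued that the electrophilic oxyl and the hydridic carbinol hydrogen would make a favourable polar match. That match should ease the climb.

B: Does anything work against that?

A: The forecaster assumed that attraction between the two partners would be partly lost at a near-linear arrangement of C2, H2 and O5.

B: And the look of the transition state?

A: A mildly uphill step should give a nearly symmetric but slightly late transition state. The forecaster reasoned that the forming oxygen-hydrogen bond would be naturally shorter than the carbon-hydrogen bond at equal bond order.

B: Now the calculation. What stands behind its numbers?

A: For the energies, the zero is the two partners' complex, in gas-phase electronic energy. A neural network potential named OrbMol v2 supplied coordinates and energies. The potential imitates ωB97M-V/def2-TZVPD. Each electronic energy carries a correction from a small network trained on similar steps at the potential's target DFT level.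

B: How high is the barrier?

A: The computation yields a barrier of 21.8 kcal/mol. The blind guess of 11.0 kcal/mol for the barrier ended up 10.8 kcal/mol too low. One arrangement and conformer of the partners was followed, and a lower one is not ruled out.

B: And the step as a whole?

A: It carries a 10.1 kcal/mol reaction energy from start to end of the path, with the products together as one complex. At this level and from this zero, the step is further uphill than the forecaster expected.

B: What of N3-O5, right beside the reacting oxygen?

A: That bond shows N3-O5 measuring 1.25 Å at the path's start, an N3-O5 distance of 1.33 Å at the transition state and an N3-O5 distance of 1.37 Å at the path's product end.

B: And C2-H2?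

A: The optimised structures have a C2-H2 distance of 1.10 Å at the path's reactant end, set against a C2-H2 distance of 1.32 Å in the transition state. The guess of 1.30 Å for C2-H2 ended up 0.02 Å too short.

B: Then the bond to O5.

A: The new bond shows an H2-O5 distance of 0.98 Å at the path's product end, beside H2-O5 of length 1.27 Å in the transition structure. The guess of 1.21 Å for H2-O5 turned out 0.06 Å too short. Zero-point energy is not part of the electronic energies, while a hydrogen moves in this step.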